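`C[C:6]1(C)[O:2][CH:7]=[C:3]1C(=O)C(F)(F)F>>C[C:6](C)=[C:3](C(=O)C(F)(F)F)[CH:7]=[O:2]`

`COC(=O)O[C:3]1=[CH:7][O:2][C:6]1(C)C>>COC(=O)O[C:3]([CH:7]=[O:2])=[C:6](C)C`

The two reactions drawn here belong to one class: read from left to right, each is a four-electron ring opening of a 2H-oxete.

The ring and the bond changes are the same in both reactions. Each reactant holds a four-membered ring of one oxygen and three carbons. Around this ring, O2 is joined to C6 and C7, and C3 is joined to C6 and C7; C7 carries one hydrogen, C6 carries two methyl groups, and C3 and C7 share the double bond. In the trifluoroacetyl member and the methoxycarbonyloxy member alike, O2-C6 breaks, and no new bond joins atoms that were apart. O2-C7 rises to a double bond, C3-C6 rises to a double bond, and C7-C3 drops to a single bond. The one group changed stands on C3, an atom whose bonds to C6 and C7 both change, and C3 is directly bonded to C6, one end of the breaking bond. In the trifluoroacetyl member, a ketone carbon attached to C3 carries a trifluoromethyl group. In the methoxycarbonyloxy member, an oxygen attached to C3 carries a carbonyl carbon with a methoxy group. Each product is an open-chain aldehyde: C7 and O2 form the aldehyde group on C3, and C3 is double-bonded to C6, which keeps its two methyl groups.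

Which barrier is the lower is said only for gaps over 1.0 kcal/mol; the zero of both barriers is the reactant at its lowest located minimum; one set of geometries, from the gas phase, serves both media; every barrier below is an electronic energy at B3LYP-D3(BJ)/def2-SVP. In the gas phase, the trifluoroacetyl member has a barrier of 18.9 kcal/mol and the methoxycarbonyloxy member one of 23.9 kcal/mol: the trifluoroacetyl member has the lower one, by 5.0 kcal/mol. For the trifluoroacetyl member the barrier in a conductor-like polarizable continuum model of toluene is 17.6 kcal/mol, for the methoxycarbonyloxy member it is 22.7 kcal/mol, a gap of 5.1 kcal/mol with the trifluoroacetyl member as the lower. With the change of medium the trifluoroacetyl member's barrier moves by -1.3 kcal/mol and the methoxycarbonyloxy member's by -1.2 kcal/mol; the methoxycarbonyloxy member's barrier less the trifluoroacetyl member's makes a gap of +5.0 kcal/mol before the change and of +5.1 kcal/mol after, a move of 0.1 kcal/mol. Across 368 counted pairs of 264 reactions in this class, 1.0 kcal/mol is the median size of a barrier's move and 0.2 kcal/mol that of a gap's; eight of ten gaps move by 0.5 kcal/mol or less; counted over the 296 pairs whose gap is called in the gas phase: the same order in the conductor-like model of toluene in 289, the other order in none, too close to call in 7; this pair is among those counted. Where a further pair of the class comes in, the estimate of the gap in the conductor-like model of toluene is the gap in the gas phase, to within 0.5 kcal/mol in eight cases of ten; the barriers themselves move at least twice as far: 1.0 kcal/mol in the median against 0.2 kcal/mol; the 0.5 kcal/mol comes from the spread of the gaps' moves and holds nothing of the error of the continuum model. This pair's own move of the gap, 0.1 kcal/mol, lies within the 0.5 kcal/mol of eight in ten; the order of the two holds, with the trifluoroacetyl member the lower in the gas phase as in the conductor-like model of toluene.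

How often such an estimate holds was counted on some computed cases of the class; for further cases it may hold less often.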